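`[H]/N=[C:8](/N)[C:2](C)(C)[C-:9]=[NH2+:4]`

The bonds of this step change within a ring of three atoms, C2, C8 and C9. In the reactant `[H]/N=[C:8](/N)[C:2](C)(C)[C-:9]=[NH2+:4]` the atom C2 carries two methyl groups and is joined to both of the other ring atoms. C8 is the carbon of the amidine group, which holds an imine nitrogen and an amino nitrogen. C9 is drawn with a negative formal charge and with a double bond to the positively charged nitrogen N4. The atoms C8 and C9 are both neighbours of C2 and have no bond to each other. In the product `[H]/N=[C:8](/N)[C:9]([NH2:4])=[C:2](C)C` the amidine carbon stands on C9, and C2 keeps only its two methyl groups and C9 as neighbours. The whole amidine group therefore moves from one carbon to the adjacent one. Read off the drawings, C9-C8 forms and C8-C2 breaks. Within the same step C9-N4 drops to a single bond, and C9-C2 rises to a double bond. The formal charges on C9 and N4 are gone in the product as drawn.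

Several questions remain open. Where on the path does the transition state lie? How far have the new bond and the breaking bond come at that place? Do the bond changes run in one stage or in several? How high is the climb?

Two conventions come before the numbers. On the one hand, the bond orders are of Wiberg's kind, in the IAO basis. On the other, unless something else is named, an energy here is an electronic energy at B3LYP-D3(BJ)/def2-SVP in the gas phase, and a barrier is counted from the minimum at the reactant end of the path.

The walk starts at the reactant end, and the quantities to look at are the gap between C9 and C8 and the bond that still holds the amidine carbon to C2. The calculation gives that at 3% of the stretch of the path in which the bonds change the electronic energy at B3LYP-D3(BJ)/def2-SVP in the gas phase is 12.3 kcal/mol above the minimum at the reactant end of the path, with C9-C8 at 2.19 Å (bond order 0.08), C8-C2 at 1.60 Å (0.87).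

Next comes the top of the path, where the migrating carbon C8 is attached to both of its partners. By the calculation, the transition state lies at 46% of the stretch of the path in which the bonds change, and judged by how far the bond changes have come, the transition state is central. As for the two bonds to C8 at this place, C9-C8 and C8-C2 are about equally far along at the transition state. For the course as a whole, along the path the bonds change in one stage.

The height of the climb is the next question. The calculation gives a barrier of 30.8 kcal/mol in electronic energy above the minimum at the reactant end of the path at B3LYP-D3(BJ)/def2-SVP in the gas phase. A single-point energy on the same geometry gives a barrier of 33.4 kcal/mol in electronic energy above the minimum at the reactant end of the path at ωB97M-V/def2-TZVP//B3LYP-D3(BJ)/def2-SVP in the gas phase.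

Beyond the top, the thing to look at is how C8 now stands toward its new partner C9 and toward its old partner C2. On this side the calculation gives that at 75% of the stretch of the path in which the bonds change the electronic energy at B3LYP-D3(BJ)/def2-SVP in the gas phase is 19.3 kcal/mol above the minimum at the reactant end of the path, with C9-C8 at 1.62 Å (bond order 0.86), C8-C2 at 2.10 Å (0.16).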